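Reading outward from the atoms that react, a methyl group sits on the carbon of one carbon-nitrogen double bond and a hydroxyl group on its nitrogen, while the other molecule has an amino group on each end of its own carbon-nitrogen double bond. The step as drawn is `C/[CH:7]=[N:2]/O.N/[N:4]=[CH:5]\N>>C[CH:7]1[N:4](N)[CH:5](N)[N:2]1O`. The steps of its class are taken from two public data sets and computed anew: those in which the same pattern of bonds between the same elements forms, breaks and changes in order.

One molecule, `C/[CH:7]=[N:2]/O`, is the oxime of acetaldehyde. C7 carries the methyl group and one hydrogen and is double-bonded to N2, which carries the hydroxyl group. The other molecule, `N/[N:4]=[CH:5]\N`, has its double bond between N4 and C5. N4 carries an amino group through a nitrogen-nitrogen single bond, and C5 carries one hydrogen and an amino group of its own. Of the four atoms at the double bonds, C7 alone bears a carbon substituent; N2 bears oxygen, and N4 and C5 each bear nitrogen. Neither molecule has a ring as drawn, and neither carries a formal charge.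

Two bonds form: C7-N4 and N2-C5. The oxime carbon joins the nitrogen of the other molecule, and the oxime nitrogen joins its carbon. C7-N2 drops to a single bond, and C5-N4 drops to a single bond. Nothing breaks in the drawing, and no hydrogen moves from one atom to another. The methyl group, the hydroxyl group and both amino groups stay on the atoms that carried them.

The product, `C[CH:7]1[N:4](N)[CH:5](N)[N:2]1O`, is new in having a four-membered ring of two carbons and two nitrogens, running C7, N4, C5, N2, with single bonds all the way round.

Gas phase, electronic energies, barriers from the separated molecules; the geometries come from B3LYP-D3(BJ)/def2-SVP. This step's barrier reads 48.0 kcal/mol at B3LYP/def2-SVP and 42.5 kcal/mol at B3LYP-D3(BJ)/def2-SVP, a move by -5.5 kcal/mol. Eight of ten of the 31 steps of its class computed alike show a move between -6.9 kcal/mol and -5.5 kcal/mol, with a median of -6.5 kcal/mol: this step lies at the upper edge of that span. In eight of ten or more of these steps the class's median, added to the barrier at B3LYP/def2-SVP, gave the barrier at B3LYP-D3(BJ)/def2-SVP to within 1.0 kcal/mol: on a next step of the class computed alike allow for that much. For this step too the sum came within the allowance: 41.5 kcal/mol, 1.0 kcal/mol from its barrier at B3LYP-D3(BJ)/def2-SVP; taken as it is, the barrier at B3LYP/def2-SVP misses that at B3LYP-D3(BJ)/def2-SVP by 5.5 kcal/mol; this step is itself among the 31 steps counted.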